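`Cl[C:9]1=[CH:1]C[CH:4]=[CH:8]1.O=C[C:7](F)=[CH2:3]`

Bonds to make: C1-C7 and C4-C3, both new. Nothing breaks outright. C1-C9, C8-C4 and C7-C3 each drop to a single bond, and C9-C8 rises to a double bond. The whole step, chloro case: `Cl[C:9]1=[CH:1]C[CH:4]=[CH:8]1.O=C[C:7](F)=[CH2:3]>>O=C[C@@:7]1(F)[C@@H:1]2C[C@@H:4]([CH:8]=[C:9]2Cl)[CH2:3]1`. The ring diene is `ClC1=CCC=C1` in the chloro member and `CC1=CCC=C1` in the methyl member. The partner in both is `[CH2:3]=[C:7](F)C=O`, with fluorine and the formyl group on C7.

One change only: the group on C9, chlorine or methyl. C9 forms no new bond itself, but it is bonded directly to C1, which does. Its bonds to C1 and C8 both change order. So the group sits right next to one end of the reacting system, and the open questions are plain. What does the swap do to the barrier? What does it do to the transition state? Where does each reaction end?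

Convention for these notes: energies are given in electronic energy at ωB97M-V/def2-TZVP//B3LYP-D3(BJ)/def2-SVP in the gas phase, unless something else is named, and a barrier is counted from the separated molecules. For the barrier, going from the methyl member to the chloro member raises the barrier in electronic energy above the separated molecules at ωB97M-V/def2-TZVP//B3LYP-D3(BJ)/def2-SVP in the gas phase by 1.7 kcal/mol, from 12.4 kcal/mol to 14.1 kcal/mol.

Now the transition states. In each member the reacting atoms form a ring of six atoms, endo, with the formyl group s-cis to the C7-C3 double bond. The bond orders are of Wiberg's kind, in the IAO basis, at B3LYP-D3(BJ)/def2-SVP. C1 is the neighbour of C9. The bond to ask about is C1-C7, then C4-C3 at the other end of the diene. How much of its change has each bond made in the two members? The two members are about the same in the mean share of their change in bond order that the two forming bonds have made, the share of its change in bond order that C1-C7 has made and the share of its change in bond order that C4-C3 has made, all at the transition state. Within each member, which of the two forming bonds is further along? At the transition state of the chloro member, C4-C3 is further along than C1-C7, and at the transition state of the methyl member, C4-C3 is further along than C1-C7. How evenly do the two bonds go? The synchronicity at the transition state of the chloro member, 0.62, is larger than that at the transition state of the methyl member, 0.52. Placed along the path, the transition state is early in both members.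

Product side: `O=C[C@:7]1(F)[CH2:3][C@@H:4]2[CH:8]=[C:9](Cl)[C@H:1]1C2` for chloro and `C[C:9]1=[CH:8][C@@H:4]2C[C@H:1]1[C@:7](F)(C=O)[CH2:3]2` for methyl, each a bridged bicycle with its double bond between C8 and C9. How do the two ends compare? The reaction energy in electronic energy between the separate, relaxed molecules of the two sides at ωB97M-V/def2-TZVP//B3LYP-D3(BJ)/def2-SVP in the gas phase for the methyl member, -33.2 kcal/mol, is lower than that for the chloro member, -32.1 kcal/mol.

Another pair of barriers to set beside the one above: the barrier in electronic energy above the separated molecules at B3LYP-D3(BJ)/def2-SVP in the gas phase for the chloro member, 7.1 kcal/mol, is higher than that for the methyl member, 4.5 kcal/mol.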